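The forecaster could see the two reactants, the product, the bonds that change, the level and the medium; it could see no number of the calculation. The reaction as drawn is `C[C:3](C)=[S+:2][O-:7].C[C:9]#[C:6]C1CCC1>>C[C:3]1(C)[S:2][O:7][C:6](C2CCC2)=[C:9]1C`.

The step drawn here, read from left to right, is a 1,3-dipolar cycloaddition of a sulfine (a thiocarbonyl oxide) to an alkyne.

Partner A is `C[C:3](C)=[S+:2][O-:7]`, which bears S2, C3 and O7, and partner B is `C[C:9]#[C:6]C1CCC1`, which bears C6 and C9. Two bonds form, C3-C9 and O7-C6. The drawn product holds a five-membered ring in which S2 and O7 are neighbours. C3 carries two methyl groups, C9 one methyl group and C6 a cyclobutyl group.

How high should the barrier be? The forecaster reasoned that an alkyne with only alkyl groups would be a plain partner, neither strongly polarized nor strongly electron-poor. It reasoned that a sulfine would be a reluctant dipole, with a sulfur-oxygen unit that would resist bending into the ring. It judged that the alkyne would have to give up its linearity at both ends. The forecaster concluded that the barrier would be neither facile nor prohibitive.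

What should the forming bonds look like? The forecaster expected the carbon terminus of the sulfine to be the more reactive end toward an alkyl alkyne. It reasoned that C3-C9 should be the more developed bond and that O7-C6 should stay clearly longer.

Where on the path should the saddle point lie? The forecaster pictured a modestly bent alkyne and a ring still open, and it concluded that the transition state would be central.

Now to the calculation, and first to the height of the climb. The level is ωB97M-V/def2-TZVP//B3LYP-D3(BJ)/def2-SVP in the gas phase and the energies are given in electronic energy, unless something else is named; a barrier is counted from the complex of the two partners. With the saddle point and the minima on both sides kept as optimised at B3LYP-D3(BJ)/def2-SVP, the barrier in electronic energy above the complex of the two partners in the gas phase comes to 23.7 kcal/mol at B3LYP-D3(BJ)/def2-SVP, 25.3 kcal/mol at M06-2X/6-31G(d), 23.0 kcal/mol at PBE0-D3(BJ)/def2-SVP, 29.1 kcal/mol at ωB97X-D/6-311+G(d,p) and 30.9 kcal/mol at ωB97M-V/def2-TZVP. The blind forecast of 23.0 kcal/mol for the barrier in electronic energy above the complex of the two partners at ωB97M-V/def2-TZVP//B3LYP-D3(BJ)/def2-SVP in the gas phase lies 7.9 kcal/mol under the calculated value. For the whole step the calculation has a -38.7 kcal/mol reaction energy in electronic energy between the minima at the two ends of the path at ωB97M-V/def2-TZVP//B3LYP-D3(BJ)/def2-SVP in the gas phase.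

What does reaching the saddle point cost each partner? The electronic distortion energy of partner A at B3LYP-D3(BJ)/def2-SVP in the gas phase, 16.2 kcal/mol, is larger than that of partner B, 12.9 kcal/mol. Against that cost stands an electronic interaction energy of -14.3 kcal/mol between the two distorted partners at the transition state at B3LYP-D3(BJ)/def2-SVP in the gas phase.

Which pair of frontier orbitals lies closer? The gap from the HOMO of partner B to the LUMO of partner A at B3LYP-D3(BJ)/def2-SVP, 4.9 eV, is smaller than the gap from the HOMO of partner A to the LUMO of partner B at B3LYP-D3(BJ)/def2-SVP, 7.6 eV.

Which distances does the optimised saddle point have? For the carbon-carbon contact it has C3-C9 at 2.24 Å at the transition state. The forecast of 2.25 Å for C3-C9 is 0.01 Å longer than the calculated value and counts as a hit. The carbon-oxygen contact stands at O7-C6 at 2.18 Å. The forecast of 2.32 Å for O7-C6 is 0.14 Å longer than the calculated value and counts as a hit. Even so, the guess that O7-C6 would stay clearly longer than C3-C9 does not hold: it is the shorter of the two. The finished ring has C3-C9 at 1.53 Å at the product end of the path and O7-C6 at 1.37 Å.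

The remaining question is how far the bonds have come. Charges are IAO charges and bond orders are Wiberg bond orders in the IAO basis, at B3LYP-D3(BJ)/def2-SVP. The saddle point carries a C3-C9 bond order of 0.34 at the transition state and an O7-C6 bond order of 0.28. Of the bonds that the partners bring along, it has a C9-C6 bond order of 2.38, a C3-S2 bond order of 1.28 and an S2-O7 bond order of 1.13. On the side of the charge, partner A has taken up 0.06 e of charge at the transition state, and partner B has given up 0.06 e of charge at the transition state. C3-C9 has made 35% of its change in bond order at the transition state, and O7-C6 has made 27% of its change in bond order. The two forming bonds have made 31% of their change in bond order on average. The blind forecast that the transition state would be central does not hold: this is an early transition state.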